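The forecaster had before it the drawn structures, the list of bonds that change, the level and the medium, and no number from any calculation. The starting material is `COCCOC(=S)SC`, written with labels as `CO[CH2:8][CH2:1][O:3][C:7](SC)=[S:6]`. The products are `[CH2:1]=[CH:8]OC` and `CS[C:7](=[O:3])[SH:6]`. On paper the thiocarbonyl sulfur S6 takes the hydrogen H8 from C8, the carbon that also bears the methoxy group. H8-S6 forms, H8-C8 breaks, and C1-O3 breaks. C8-C1 rises to a double bond, O3-C7 rises to a double bond, and C7-S6 drops to a single bond. The reacting atoms H8, C8, C1, O3, C7 and S6 close a ring of six.

From this picture the forecaster reasoned that all six atoms would move in one event with no intermediate. It reasoned that the barrier should be the price of stretching one carbon-oxygen and one carbon-hydrogen bond until the new bonds repay it. The forecaster argued that C1 is a primary methylene and would offer no support to the positive charge it expected to build there, so that the barrier should sit toward the upper side of the range it had in mind. The methoxy group on C8 was thought to act in two opposing ways that would roughly cancel. The forecaster pictured it withdrawing density from C8 while also conjugating with the emerging double bond. As for geometry, the forecaster expected C1-O3 to be strongly stretched at the saddle point. It expected H8-S6 to be still clearly longer than in the finished thiol. The forecaster judged that breaking and making would be comparably progressed, and on that reasoning it guessed a central transition state.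

Geometry is the place to begin with the calculation. The starting minimum has a C1-O3 distance of 1.43 Å at the reactant end of the path and an H8-C8 distance of 1.11 Å. At the saddle point the calculation gives lengths of 1.81 Å for H8-S6 and 1.25 Å for H8-C8 and 2.07 Å for C1-O3 at the transition state. The finished thiol shows an H8-S6 distance of 1.35 Å at the product end of the path. According to the calculation, the path has a single stage.

How far each bond has gone needs a definition: by bond order is meant the Wiberg bond order in the IAO basis, by charge the IAO charge, at B3LYP-D3(BJ)/def2-SVP. On that scale the calculation finds that C1-O3 has made 65% of its change in bond order at the transition state, that H8-C8 has made 38% of its change in bond order, and that H8-S6 has made 33% of its change in bond order. Over the set, the three forming and breaking bonds have made 45% of their change in bond order on average. The charge at the departing oxygen can be followed as well: the calculation gives O3 with a charge of -0.29 e at the reactant end of the path, and then O3 with a charge of -0.41 e at the transition state. For the methylene carbon it gives C1 with a charge of -0.04 e at the reactant end of the path and C1 with a charge of -0.09 e at the transition state.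

The energies need their convention stated once: unless something else is named, an energy here is a free energy (low modes after Grimme, 1 atm) at ωB97M-V/def2-TZVP on geometries from B3LYP-D3(BJ)/def2-SVP in the gas phase, and a barrier is counted from the minimum at the reactant end of the path. The calculation gives a barrier of 40.7 kcal/mol in free energy (low modes after Grimme, 1 atm) above the minimum at the reactant end of the path at ωB97M-V/def2-TZVP//B3LYP-D3(BJ)/def2-SVP in the gas phase. For the whole step it gives a reaction energy of -2.2 kcal/mol in free energy (low modes after Grimme, 1 atm) between the minima at the two ends of the path at ωB97M-V/def2-TZVP//B3LYP-D3(BJ)/def2-SVP in the gas phase.

The guesses can now be taken in turn. On the height of the climb, the blind forecast of 37.0 kcal/mol for the barrier in free energy (low modes after Grimme, 1 atm) above the minimum at the reactant end of the path at ωB97M-V/def2-TZVP//B3LYP-D3(BJ)/def2-SVP in the gas phase came out 3.7 kcal/mol too low. On the bond to sulfur, the blind forecast of 1.65 Å for H8-S6 at the transition state came out 0.16 Å too short. On the carbon-oxygen bond, the forecast of 2.05 Å for C1-O3 came out 0.02 Å too short, which counts as a hit. On the character of the saddle point, the blind forecast that the transition state would be central holds: the transition state is central.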